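The forecaster saw the structures of this step and the bonds that change. It saw no number of the calculation. The step as drawn is `[C:1]([O:8][c:7]1[cH:3][c:5](OCCCOc2ccc(-n3cccc3)cc2)ccc1Cl)(C)([CH:2]=[CH2:4])C>>C1=C(Cl)[C:7](=[O:8])[C@@H:3]([C:5](=C1)OCCCOc1ccc(-n2cccc2)cc1)[CH2:4][CH:2]=[C:1](C)C`. In the reactant, O8 joins the ring carbon C7 to the carbon C1, and C1 bears two methyl groups and the vinyl unit made of C2 and C4. The ring carbon C3 lies between C7 and C5, and C5 carries the alkoxy chain. The chlorine stands on the other ring neighbour of C7. Across the step, C4-C3 forms and C1-O8 breaks. C2-C1 rises to a double bond, and C4-C2 drops to a single bond. O8-C7 rises to a double bond, while C7-C3 and C3-C5 drop to single bonds. In kind, the step is the Claisen rearrangement of an allyl aryl ether.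

The forecaster reasoned that the cyclohexadienone ring of the product should cost energy. The forecaster expected a barrier under that of the parent allyl aryl ether because the tertiary C1 should weaken the carbon-oxygen bond. The forecaster reasoned that the fragment around C1 should carry a partial positive charge as an allyl-cation-like unit. The phenoxide-like part should take the negative charge. The alkoxy group on C5 should donate electron density into C3 and should help slightly. The chlorine was thought to have only a small effect. The remote pyrrolyl-aryl tether should have no real part in the barrier. For the geometry, the forecaster pictured a loose, dissociative transition state. The tertiary centre should stretch C1-O8 beyond the value for the parent ether. C4-C3 should stay long because the terminal carbon C4 would couple late.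

A neural network potential named OrbMol v2 supplied structures and energies. Numbers mean gas-phase electronic energy, counted from the minimum on the reactant side, unless noted. For this step the calculation yields a barrier of 32.0 kcal/mol. The blind guess of 29.0 kcal/mol for the barrier was 3.0 kcal/mol too low. Reactant and product differ by a 6.8 kcal/mol reaction energy from start to end of the path. The path started from a single starting conformer.

The bond orders are Wiberg's, by GFN2-xTB. How far have the bonds come at the saddle point? The two bonds drawn as made and broken show a bond order of 0.33 for C4-C3 at the saddle and a bond order of 0.25 for C1-O8. Around the ring the values are a bond order of 1.18 for C7-C3, a bond order of 1.24 for C3-C5 and a bond order of 1.46 for O8-C7. In the chain of C1, C2 and C4 they are a bond order of 1.40 for C2-C1 and a bond order of 1.49 for C4-C2.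

The lengths of the two bonds remain. The optimised structures have a C1-O8 separation of 1.46 Å at the path's start, against C1-O8 measuring 2.16 Å at the saddle. The guess of 2.38 Å for C1-O8 turned out 0.22 Å too long. The new bond has its own pair of values, with a C4-C3 separation of 1.57 Å at the product end and C4-C3 measuring 2.20 Å at the transition state. The forecast of 2.45 Å for C4-C3 ended up 0.25 Å too long. The potential aims to copy ωB97M-V/def2-TZVPD. The energy of the saddle point was lowered by three tenths of a kcal/mol, to match DFT on similar steps.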